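Here is the drawn structure, start and end alike: `O=C(c1sc2ccccc2c1Cl)[NH:6][n:4]1c(=O)c2ccccc2[n:3][c:9]1-[c:7]1[cH:1]ccc[c:2]1[N+:8](=O)[O-]`. Structures and energies were taken from the neural network potential OrbMol v2. Walking in from the far end, I begin on the benzothiophene, a benzene ring fused to a sulfur ring, with a chlorine on one carbon of the sulfur ring and a carbonyl on its neighbour. That carbonyl leads into an amide whose nitrogen, N6, carries one hydrogen and is bonded straight to N4. N4 is a ring atom of a quinazolinone, a benzene ring fused to a ring that holds a carbonyl and two nitrogens. C9, the ring carbon between those two nitrogens, holds the single bond C9-C7, and that bond runs out to a nitrophenyl ring. We have reached the moving part.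

What happens here is the passage of two linked aromatic rings through a common plane. The quinazolinone rides on one end of that bond and the nitrophenyl ring on the other, and the drawing gives the connections while leaving the shape open. Around C9-C7, C2 bears a nitro group, C1 bears a hydrogen, N4 bears a nitrogen substituent and N3 is bare. Going through the plane brings N4 past C1 and N3 past C2.

Questions for myself before reading any values. How far do the ring planes come together at the transition state, and how do they sit on either side of it? Does the bond C9-C7 stretch on the way through? Which contacts are tightest along the two edges? Does the nitro group simply ride along? And what does the passage cost, in each direction?

Now the three points. The angle between the two ring planes reads 3° in the transition state, against about 85° at the start and about 60° at the end. The torsion N4-C9-C7-C2 measures 177° at the transition state. C9-C7 stands at 1.50 Å at the transition state, against 1.49 Å at the start and 1.49 Å at the end. The angle C9-C7-C2 is 125° at the start, 119° at the saddle and 122° at the end. Then the two edges. On the edge where N4 faces C1, the closest contact at the saddle point is N6···H1 at 2.15 Å. Where N3 passes C2, the nearest approach is N3···N8 at 2.52 Å. The potential was fitted to ωB97M-V with def2-TZVPD. A turn about C2-N8 comes with the motion.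

On to the energies. The measure is gas-phase electronic energy, from the starting minimum. The passage carries a 12.6 kcal/mol barrier. The path began from one initial conformer. The second minimum sits 5.1 kcal/mol above the first, leaving 7.5 kcal/mol for the reverse step. A second flat form, N4 beside C2, was left out.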